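We begin at the reactant end of the path, with the structures on the board: `C/[N+:1]([O-:3])=[CH:5]/c1ccc(Cl)cc1.C1CC1[C:8]#[CH:4]>>C[N:1]1[O:3][CH:4]=[C:8](C2CC2)[C@H:5]1c1ccc(Cl)cc1`. As drawn, from left to right, this step is a 1,3-dipolar cycloaddition of a nitrone to an alkyne. Let us read the left side slowly. In the molecule drawn at the left, N1 carries a methyl group and a formal positive charge, and it is bonded to O3, which has the formal negative charge. N1 is drawn double to C5, and C5 carries one hydrogen and a benzene ring with a chlorine opposite the point of attachment. In the other molecule, C8 and C4 are joined by a triple bond; C4 is the terminal carbon with its hydrogen, and C8 carries the cyclopropyl group.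

Now the right side. Two bonds form: C5-C8 and O3-C4. C5-N1 drops to a single bond. C8-C4 is drawn double there, with C4 still carrying its hydrogen and C8 still carrying the cyclopropyl group. We walk round the new ring on the board: N1, O3, C4, C8, C5 and back to N1, five atoms in all. C5 now holds four different groups: the chlorinated ring, its hydrogen, N1 and C8. The formal charges on N1 and O3 are gone from the drawing.

We fix our terms on the board. The setting, unless another is named: electronic energy, B3LYP-D3(BJ)/def2-SVP, the gas phase, with a barrier measured from the complex of the two partners. Bond orders are Wiberg bond orders in the IAO basis and charges are IAO charges.

We turn to the four atoms of the two forming bonds. Where do C5, C8, O3 and C4 stand near the start of the stretch of the path in which the bonds change? In the calculation, the point at 3% of the stretch of the path in which the bonds change has an electronic energy at B3LYP-D3(BJ)/def2-SVP in the gas phase of 10.9 kcal/mol above the complex of the two partners, with 2.65 Å for C5-C8 (bond order 0.05), 2.41 Å for O3-C4 (0.07). The path runs in one stage.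

Where does the transition state lie? The transition state lies at 41% of the stretch of the path in which the bonds change. How high does it stand? The calculation gives a barrier that comes to 20.9 kcal/mol in electronic energy above the complex of the two partners at B3LYP-D3(BJ)/def2-SVP in the gas phase. Beside it stands a barrier that comes to 22.7 kcal/mol in electronic energy above the complex of the two partners at ωB97M-V/def2-TZVP//B3LYP-D3(BJ)/def2-SVP in the gas phase. How far have the two forming bonds come at the transition state? Early or late is judged here by the bond orders: on average the two forming bonds have come 34% of their way at the transition state (early under 40%, late over 60%), which makes it early; the place on the way, in per cent of the stretch, is a second measure.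

The atoms to watch are again C5, C8, O3 and C4. The point at 41% of the stretch of the path in which the bonds change has an electronic energy at B3LYP-D3(BJ)/def2-SVP in the gas phase of 20.9 kcal/mol above the complex of the two partners, with 2.22 Å for C5-C8 (bond order 0.32), 2.02 Å for O3-C4 (0.37). In the calculation, the point at 41% of that stretch is not the path's end: its energy stands 55.6 kcal/mol above the minimum at the product end of the path. The calculation arrives at a reaction energy that comes to -34.7 kcal/mol in electronic energy between the minima at the two ends of the path at B3LYP-D3(BJ)/def2-SVP in the gas phase.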